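The groups at the reacting atoms can be read straight off the drawn reaction, `CC(C)(C)[C:4]1=[C:9](C)[CH2:1]O[CH2:7]1>>CC(C)(C)[c:4]1[c:9](C)[cH:1]o[cH:7]1.[H][H]`. C4 bears a tert-butyl group, whose central carbon carries three methyl groups, and C9 bears a methyl group. C4 and C9 are the two ends of the carbon-carbon double bond in the reactant `C[C:9]1=[C:4](C(C)(C)C)[CH2:7]O[CH2:1]1`, a dihydrofuran. C7 is the methylene carbon next to C4, and C1 is the methylene carbon next to C9. The ring oxygen stands between these two methylene carbons and is bonded directly to each of them. Five atoms make up the ring: C1, the oxygen, C7, C4 and C9. C1 and C7 carry hydrogens alone beside their ring bonds, two on each carbon, and H1 on C1 and H7 on C7 are the two that leave. The two carbon substituents of the ring therefore stand on C4 and C9, the ring carbons next to those that carry the named hydrogens. On the right of the arrow stand `C[c:9]1[cH:1]o[cH:7][c:4]1C(C)(C)C`, a furan with the same two groups on the same two carbons and one hydrogen each on C1 and C7, and `[H][H]`, dihydrogen. The step drawn here, read from left to right, is a loss of dihydrogen from a five-membered ring (a 1,4-elimination across the ring).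

One bond forms and two break: H7-H1 forms, and H7-C7 and C1-H1 break. Each methylene carbon thus gives up one hydrogen, and the two hydrogens leave as one molecule. C4 and C9 carry no hydrogen in either structure, so the two hydrogens lost come from C1 and C7 alone. C1 and C7 both stay bonded to the ring oxygen. Inside the ring, three carbon-carbon bonds change their order. With the furan read as alternating single and double bonds, C7-C4 rises to a double bond, C9-C1 rises to a double bond and C4-C9 drops to a single bond. The ring thus goes from one carbon-carbon double bond to two. The tert-butyl group stays on C4 and the methyl group stays on C9, and their bonds to the ring are the same on both sides of the arrow.

How far a bond has come means the share that it has made of its change in Wiberg bond order between the path's two ends; energies are electronic, at B3LYP-D3(BJ)/def2-SVP, in the gas phase, counted from the minimum at the reactant end of the path. 50.3 kcal/mol up to the saddle point, +11.0 kcal/mol from end to end of the path. The saddle point has H7-H1 at 1.07 Å (bond order 0.42), H7-C7 at 1.51 Å (bond order 0.46) and C1-H1 at 1.50 Å (bond order 0.47). The 163 steps of its class, computed alike, have a median of 47% for how far the three forming and breaking bonds have come at the saddle point, and eight of ten lie between 45% and 55%; here it is 47% on the mean: this step lies inside that span. Up to a reaction energy of +9.1 kcal/mol, their median, these steps make up the less uphill half, with saddle points at a median of 45%; the other half at 48%: in this class the bonds have come less far at the saddle points of the less uphill steps; this step is of the more uphill half. Three classes, computed alike and ordered by their median reaction energies, each with that median and, behind it, the median of how far the bonds have come at its saddle points: 78 steps of the kind a Diels-Alder reaction with an alkyne as the dienophile: -54.9 kcal/mol, 29%; 60 steps of the kind a 1,3-dipolar cycloaddition of a nitrile sulfide to a carbonyl group: -23.5 kcal/mol, 32%; this step's own class, 163 steps: +9.1 kcal/mol, 47%. A next step of this step's class has 8 points to allow for around the class's median: eight of ten or more of its steps keep within that; less far the less uphill that next step is. At the more reliable ωB97M-V/def2-TZVP the median reaction energy for the 1,3-dipolar cycloaddition of a nitrile sulfide to a carbonyl group would be about -36 kcal/mol in place of -23.5 kcal/mol.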